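`[H]/N=[C:8](/[C:3](N)=[CH:5]\O)[CH2:2]O`

C2-C5 forms and C2-C8 breaks in this reaction: `[H]/N=[C:8](/[C:3](N)=[CH:5]\O)[CH2:2]O>>N=[C:8]=[C:3](N)[CH:5](O)[CH2:2]O`. The steps of one class all share one pattern of changing bonds between the same elements; in this step a carbon-carbon bond forms, a carbon-carbon bond breaks, a carbon-carbon single bond becomes a double bond and a carbon-carbon double bond becomes a single bond; the members are steps that start from one molecule, taken from two public data sets and computed anew. The sorting looks at the changing bonds and at which of them share an atom, at nothing beyond in the molecule; the members hold up to 10 non-hydrogen atoms.

The reactant is an open chain of four carbons in the order C2, C8, C3, C5. C8 is an imine carbon, with a double bond to a nitrogen that bears one hydrogen and single bonds to C2 and C3. C2 is a methylene carbon carrying a hydroxyl group. C3 carries an amino group and a double bond to C5, and C5 bears one hydrogen and a hydroxyl group, the enol end of the chain. C3-C8 rises to a double bond and C3-C5 drops to a single bond. At the saddle point the reacting atoms C2, C3, C5 and C8 form a ring of four atoms. The product is a ketenimine: C8 now has double bonds to the nitrogen and to C3 and no other neighbour, and C5 is a saturated carbon bearing its hydrogen, its hydroxyl group, C2 and C3.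

One level throughout, B3LYP-D3(BJ)/def2-SVP, gas phase, geometries and harmonic frequencies included; in this class one molecule passes through the saddle point; each barrier is taken from the minimum at the reactant end of the path. To the electronic barrier is added the change in zero-point energy, the energy that a molecule's vibrations keep even at absolute zero. A correction of -3.8 kcal/mol leads from this step's barrier of 88.8 kcal/mol in electronic energy to 85.0 kcal/mol with zero-point energy. 812 steps counted for the class: a median correction of -2.6 kcal/mol, four in five between -3.5 kcal/mol and -1.4 kcal/mol; this step's correction lies under that range. A margin of 1.2 kcal/mol around the electronic barrier less 2.6 kcal/mol took in at least four in five of these steps: keep it for a further step. On this step the rule predicts 86.2 kcal/mol, the calculation finds 85.0 kcal/mol, 1.2 kcal/mol away, inside the margin; the margin is the greater distance from the median to an end of the range, so a step past the end nearer the median may still fall inside it.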